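At the reactant end of the path, before any bond has started to change, two separate molecules are present, and the whole change reads `FC(F)(F)[C:7]#[N+:9][O-:2].CC[C:4](C)=[CH2:3]>>CC[C@@:4]1(C)[O:2][N:9]=[C:7](C(F)(F)F)[CH2:3]1`.

The step drawn here, read from left to right, is a 1,3-dipolar cycloaddition of a nitrile oxide to an alkene.

The nitrile oxide is `[O-:2][N+:9]#[C:7]C(F)(F)F`. Its reacting chain runs through three atoms, C7, N9 and O2. C7 is joined to N9 by a triple bond, N9 carries the formal positive charge, and O2, at the end of the chain, carries the formal negative charge. The one substituent on this chain is the trifluoromethyl group on C7, which places three fluorine atoms on the carbon next to that reacting atom.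

The alkene is `[CH2:3]=[C:4](C)CC`. Its double bond joins C3 and C4. C3 is a methylene end with two hydrogens and nothing else beside C4. C4 bears a methyl group and an ethyl group and carries no hydrogen.

The product is `CC[C@:4]1(C)[CH2:3][C:7](C(F)(F)F)=[N:9][O:2]1`. Its ring has five members, and reading round it gives C4, O2, N9, C7, C3 and back to C4. All atoms of both molecules are kept in this one product.

Two bonds form. C7-C3 is a new bond from the carbon of the nitrile oxide to the methylene end of the alkene. O2-C4 is a new bond from the oxygen to the alkene carbon that bears the methyl and ethyl groups. C7-N9 drops to a double bond, and C3-C4 drops to a single bond. O2-N9 is drawn as a single bond on both sides, while the two formal charges on N9 and O2 are absent from the drawn product.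

In the product, C7 still bears the trifluoromethyl group and now stands in the ring between N9 and C3. C3 is a ring methylene between the two substituted ring carbons. C4 is bonded to O2, C3, the methyl group and the ethyl group, which makes it a stereocentre, drawn here in one configuration.

At the saddle point the reacting atoms form a ring of five atoms, with C7-C3 and O2-C4 both still open to measure.

At B3LYP-D3(BJ)/def2-SVP in the gas phase: electronic energies, counted from the complex of the two partners; a bond's progress is the share made of its change in Wiberg bond order between the path's two ends.

The barrier comes to 11.3 kcal/mol, the reaction energy to -46.5 kcal/mol.

The saddle point in numbers: C7-C3 2.22 Å (bond order 0.27) and O2-C4 2.62 Å (bond order 0.14).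

There the two forming bonds have come 21% of their way on the mean; in its class, 1,461 steps computed alike, the median is 26% and eight of ten lie between 21% and 31%: this step lies at the lower edge of that span, within a point of its end.

Halved at the median of their reaction energies, -34.6 kcal/mol, these steps show a median of 24% at the saddle points of the more downhill half and of 29% in the other half: in this class the bonds have come less far at the saddle points of the more downhill steps; this step is of the more downhill half.

Three classes computed alike, in the order of their median reaction energies, each with that median and with the median of how far the bonds have come at its saddle points: this step's class, 1,461 steps: -34.6 kcal/mol, 26%; a [2+2] cycloaddition of a ketene with a carbonyl compound to a beta-lactone, 342 steps: -30.7 kcal/mol, 34%; a [2+2] cycloreversion of a beta-lactam to an alkene and an isocyanate, 34 steps: +13.8 kcal/mol, 66%.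

A next step of this step's class has 5 points to allow for around the class's median: eight of ten or more of its steps keep within that; less far the more downhill that next step is. With the geometries unchanged, a better level, ωB97M-V/def2-TZVP, gives this step a reaction energy of -56.0 kcal/mol. At ωB97M-V/def2-TZVP the median reaction energy for this step's class would be about -45 kcal/mol in place of -34.6 kcal/mol.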